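The bond to be made in `O=C1O[C@@H](c2cc(cc([c:3]2)OC[CH:6]=[CH2:2])O)C(c2ccc(cc2)F)=C1O>>[C@@H]1(c2[c:3]3c(cc(c2)O)OC[CH:6][CH2:2]3)OC(=O)C(O)=C1c1ccc(F)cc1` is C2-C3. Nothing is drawn as breaking outright, and C2-C6 falls to a single bond.

This is a six-membered ring closure by an aryl radical on an allyl group.

What sits on the reacting atoms? C3 is the ring carbon with the open valence, flanked by the carbon that carries the allyl ether oxygen and the carbon that carries the lactone ring. C2 is the terminal methylene of the allyl group. C6 is the inner carbon of that group, joined through a methylene to the ether oxygen. In the product the open valence stands on C6, and C2 links C6 to C3.

How close do C2 and C3 stand at the saddle point, and how long is C2-C6 there? The saddle point shows C2-C3 at 2.32 Å at the saddle point and a C2-C6 distance of 1.35 Å in the transition state.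

What do the structures on either side of it show? One has a C2-C6 distance of 1.32 Å at the path's start. The other has C2-C3 at 1.52 Å at the path's product end and a C2-C6 distance of 1.48 Å at the path's product end.

How high does the barrier lie? For the energies, barriers start from the reactant-side minimum, as gas-phase free energy (low modes after Grimme, 1 atm and 298 K). Both geometries and energies were obtained with OrbMol v2 (a neural network potential). The computation finds a barrier that comes to 7.0 kcal/mol. A single starting conformer stands behind the barrier.

And where does the step finish? This step has a reaction energy of -34.8 kcal/mol from start to end of the path. The potential approximates ωB97M-V/def2-TZVPD.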